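`Cl[C:6]#[N+:5][N-:2]c1ccccc1.C[C:9]#[C:1]C(F)F`

I start with what stays put. The molecule `Cl[C:6]#[N+:5][N-:2]c1ccccc1` is the same in both reactions, with chlorine on C6 and a phenyl ring on N2. The other partner is an alkyne in both reactions, and it carries a methyl group on C9. I write out the difluoromethyl case in full: `Cl[C:6]#[N+:5][N-:2]c1ccccc1.C[C:9]#[C:1]C(F)F>>C[c:9]1[n:2](-c2ccccc2)[n:5][c:6](Cl)[c:1]1C(F)F`. Reading across the arrow, two bonds form, C6-C1 and N2-C9, and a five-membered ring closes.

Now the one change. C1 carries a difluoromethyl group in one reaction and a 2-furyl group in the other. That group therefore stands directly on a reacting atom, one end of the new bond C6-C1. C9, the carbon that takes N2, is the neighbour of C1.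

I have several questions. How high is the barrier in each member? Does the swap on C1 tilt the balance between the two new bonds? What charge does C1 carry at the transition state? Where does each path end?

Energies come in here. Energies are given in electronic energy at ωB97M-V/def2-TZVP//B3LYP-D3(BJ)/def2-SVP in the gas phase and a barrier is counted from the complex of the two partners, unless something else is named. Now the barrier. From the difluoromethyl member to the 2-furyl member the barrier in electronic energy above the complex of the two partners at ωB97M-V/def2-TZVP//B3LYP-D3(BJ)/def2-SVP in the gas phase goes up by 1.6 kcal/mol, from 10.4 kcal/mol to 12.0 kcal/mol.

Next I open up each transition state, and I need my terms for that. Charges are IAO charges and bond orders are Wiberg bond orders in the IAO basis, at B3LYP-D3(BJ)/def2-SVP. I begin with C6-C1, the bond that touches the swapped group, and I hold it against N2-C9. Here is the difluoromethyl side: at the transition state of the difluoromethyl member, C6-C1 and N2-C9 are about equally far along. Turning to the other member, C6-C1 and N2-C9 are about equally far along at the transition state of the 2-furyl member.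

Where do these saddle points stand on the path? The transition state is early in both members. I now lay the two members next to each other, atom by atom and bond by bond. The two members are about the same in the share of its change in bond order that C6-C1 has made, the share of its change in bond order that N2-C9 has made, the charge on C6, the charge on N2 and the charge on C9, all at the transition state.

One reacting atom remains, and it is the one that bears the swapped group. The charge on C1 at the transition state of the 2-furyl member, -0.09 e, is more positive than that at the transition state of the difluoromethyl member, -0.12 e.

Now I follow each path down to the ring. The reaction energy in electronic energy between the minima at the two ends of the path at ωB97M-V/def2-TZVP//B3LYP-D3(BJ)/def2-SVP in the gas phase for the difluoromethyl member, -112.4 kcal/mol, is lower than that for the 2-furyl member, -108.4 kcal/mol.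

One last look at the barriers, this time with the method that built the geometries. The difluoromethyl member has a barrier of 8.9 kcal/mol in electronic energy above the complex of the two partners at B3LYP-D3(BJ)/def2-SVP in the gas phase for the difluoromethyl member. The 2-furyl member has a barrier of 10.9 kcal/mol in electronic energy above the complex of the two partners at B3LYP-D3(BJ)/def2-SVP in the gas phase for the 2-furyl member.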